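As drawn in `C/[C:8]([CH3:1])=[C:4](\C1CC1)[CH:6]=[O:5]>>C[C:8](=[CH2:1])/[C:4](C1CC1)=[CH:6]\[OH:5]`, the carbonyl carbon C6 bears O5 and stands on C4, which also carries a cyclopropyl ring. C4 is double-bonded to C8, and C8 bears two methyl groups, of which C1 is one.

As drawn, from left to right, this step is a [1,5] sigmatropic shift of hydrogen from a methyl group, cis to the carbonyl group, to the oxygen of an enone or enal, giving a dienol.

In the drawing, the H1-O5 bond forms and the H1-C1 bond breaks. C1-C8 and C4-C6 each rise to a double bond, while C8-C4 and C6-O5 each drop to a single bond.

From the structures one would expect a strong bond at C1, only weakly activated by the neighbouring alkene. The forecaster reasoned that this bond would be substantially broken at the saddle point. It expected the new bond to oxygen to be only partly formed there. The forecaster judged that these two points would set the height of the barrier. For the end of the step, the forecaster reasoned that trading a carbonyl group for an enol should cost energy. It expected the new conjugated diene to repay part of that cost. The step should then end uphill.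

For the numbers that follow, the level is ωB97M-V/def2-TZVP//B3LYP-D3(BJ)/def2-SVP in the gas phase, the energies are given in electronic energy and a barrier is counted from the reactant at its lowest located minimum, unless something else is named. The calculation finds a 30.3 kcal/mol barrier at ωB97M-V/def2-TZVP//B3LYP-D3(BJ)/def2-SVP in the gas phase, in electronic energy, above the reactant at its lowest located minimum. The blind forecast of 38.0 kcal/mol for the barrier in electronic energy above the reactant at its lowest located minimum at ωB97M-V/def2-TZVP//B3LYP-D3(BJ)/def2-SVP in the gas phase proved 7.7 kcal/mol too high.

That figure is one of several for the same saddle point. Zero-point energy is the vibrational energy that every molecule retains in its lowest vibrational state, a term that the bare electronic energy leaves out. With this term included, the saddle point stands at a 27.9 kcal/mol barrier at ωB97M-V/def2-TZVP//B3LYP-D3(BJ)/def2-SVP in the gas phase, in electronic energy with zero-point energy, above the reactant at its lowest located minimum. The enthalpy counterpart is a 27.2 kcal/mol barrier at ωB97M-V/def2-TZVP//B3LYP-D3(BJ)/def2-SVP in the gas phase, in enthalpy, above the reactant at its lowest located minimum. Free energy comes next, with a 28.7 kcal/mol barrier at ωB97M-V/def2-TZVP//B3LYP-D3(BJ)/def2-SVP in the gas phase, in free energy (harmonic, 1 atm), above the reactant at its lowest located minimum. Treating the low modes after Grimme yields a 28.7 kcal/mol barrier at ωB97M-V/def2-TZVP//B3LYP-D3(BJ)/def2-SVP in the gas phase, in free energy (low modes after Grimme, 1 atm), above the reactant at its lowest located minimum. The molar standard state yields a 28.7 kcal/mol barrier at ωB97M-V/def2-TZVP//B3LYP-D3(BJ)/def2-SVP in the gas phase, in free energy (harmonic, 1 M), above the reactant at its lowest located minimum. Applied to the low-mode treatment, that standard state yields a 28.7 kcal/mol barrier at ωB97M-V/def2-TZVP//B3LYP-D3(BJ)/def2-SVP in the gas phase, in free energy (low modes after Grimme, 1 M), above the reactant at its lowest located minimum.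

Where does the count begin? The path itself starts from a minimum of its own, which gives a 30.3 kcal/mol barrier at ωB97M-V/def2-TZVP//B3LYP-D3(BJ)/def2-SVP in the gas phase, in electronic energy, above the minimum at the reactant end of the path.

The step ends with an 8.2 kcal/mol reaction energy at ωB97M-V/def2-TZVP//B3LYP-D3(BJ)/def2-SVP in the gas phase, in electronic energy, between the minima at the two ends of the path. The geometry method reports a 9.4 kcal/mol reaction energy at B3LYP-D3(BJ)/def2-SVP in the gas phase, in electronic energy, between the minima at the two ends of the path. The calculation also has an 8.2 kcal/mol reaction energy at ωB97M-V/def2-TZVP//B3LYP-D3(BJ)/def2-SVP in the gas phase, in electronic energy, between the reactant and the product, each at its lowest located minimum. The blind forecast of 8.0 kcal/mol for the reaction energy in electronic energy between the reactant and the product, each at its lowest located minimum at ωB97M-V/def2-TZVP//B3LYP-D3(BJ)/def2-SVP in the gas phase proved 0.2 kcal/mol too low, which counts as a hit.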